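At the reactant end of the path two molecules lie side by side, with every bond still as drawn. One is `[CH:8]#[N+:9][O-:4]`, a chain of three heavy atoms: the carbon C8 carries a hydrogen and is drawn with a triple bond to N9, N9 bears the formal positive charge, and O4 bears the formal negative charge. The other is `C[C:3]1=[CH:1]C1`, a ring of three carbons in which C3 and C1 share the double bond. C3 carries the methyl group and C1 carries a hydrogen.

What has to happen is read off the product, `C[C@@:3]12C[C@@H:1]1[O:4][N:9]=[CH:8]2`. C8-C3 forms and O4-C1 forms. C8-N9 drops to a double bond. C3-C1 drops to a single bond. The three-membered ring is kept, and it now shares the C3-C1 edge with a new ring of five atoms made of C8, N9, O4, C1 and C3. The reacting atoms are these same five atoms, so the transition state is a ring of five.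

Three things are open. Where do the atoms stand, and what is the energy, at the start of the stretch in which the bonds change? Where on that stretch is the top, and how high is it? How does the change of each new bond spread over the stretch?

Two conventions come ahead of any number. For the energies, energies are given in electronic energy at B3LYP-D3(BJ)/def2-SVP in the gas phase, unless something else is named, and a barrier is counted from the complex of the two partners. For the bonding, the charges are IAO charges and the bond orders are of Wiberg's kind, in the IAO basis.

Look at the two gaps that are to close, from C8 to C3 and from O4 to C1. In the calculation, 1% into the stretch of the path in which the bonds change, the electronic energy at B3LYP-D3(BJ)/def2-SVP in the gas phase stands at 7.8 kcal/mol above the complex of the two partners; C8-C3 is 2.58 Å long (bond order 0.06), O4-C1 is 2.60 Å long (0.05).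

Where is the top? On this path the transition state lies at 22% of the stretch of the path in which the bonds change, and judged by how far the bond changes have come, the transition state is early. What do the two gaps look like there? The optimised saddle point sits where, 22% into the stretch of the path in which the bonds change, the electronic energy at B3LYP-D3(BJ)/def2-SVP in the gas phase stands at 12.4 kcal/mol above the complex of the two partners; C8-C3 is 2.26 Å long (bond order 0.24), O4-C1 is 2.44 Å long (0.18).

How high is that, counted as a barrier? The geometry's own level yields a 12.4 kcal/mol barrier in electronic energy above the complex of the two partners at B3LYP-D3(BJ)/def2-SVP in the gas phase. A single point on the same geometry comes out as a 15.4 kcal/mol barrier in electronic energy above the complex of the two partners at ωB97M-V/def2-TZVP//B3LYP-D3(BJ)/def2-SVP in the gas phase.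

Does the path pause anywhere between the two ends? Computed bond orders say that along the path the bonds change in one stage.

Where does each new bond reach its midpoint? For the carbon-carbon bond, C8-C3 is half changed at 38% of the stretch of the path in which the bonds change. For the carbon-oxygen bond, O4-C1 is half changed at 50% of that stretch.

What remains is the product end, where the two gaps of the start are bonds of the new ring. There, 99% into the stretch of the path in which the bonds change, the electronic energy at B3LYP-D3(BJ)/def2-SVP in the gas phase stands at 54.9 kcal/mol below the complex of the two partners; C8-C3 is 1.50 Å long (bond order 1.00), O4-C1 is 1.58 Å long (0.89).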